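Start with me at the reactant end of the path, before any bond has started to change. What stands on the board? The reaction as drawn is `[OH+]=C([CH:2]=[CH2:3])/[C:5](F)=[CH:6]/c1ccccc1>>OC1=[C:5](F)[C@H:6](c2ccccc2)[CH2:3][CH+:2]1`. The step drawn here, read from left to right, is a Nazarov cyclisation.

Take the left side. What is the molecule? It is a cation, `[CH2:3]=[CH:2]C(=[OH+])/[C:5](F)=[CH:6]/c1ccccc1`, and its positive formal charge sits on oxygen. That oxygen bears a hydrogen and is double-bonded to a central carbon that has no label. The central carbon carries two arms. On one side stands C2, double-bonded to C3, and C3 is a methylene end. On the other side stands C5, double-bonded to C6. So the carbon chain runs C3, C2, central carbon, C5, C6, and its two ends are C3 and C6.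

What sits on the reacting atoms? C2 carries one hydrogen. C5, next to the central carbon, carries a fluorine atom. C6 carries one hydrogen and a phenyl group. C3 carries its two hydrogens and nothing else.

Now read the right side, `OC1=[C:5](F)[C@H:6](c2ccccc2)[CH2:3][CH+:2]1`. Which new bond do you find? C3-C6 forms, and it joins the two ends of the chain. The drawn product has a ring of five carbon atoms. Which bonds change their order? C3-C2 drops to a single bond, and C5-C6 drops to a single bond. No bond breaks in this step.

What has become of the oxygen? It is a neutral hydroxyl group on the central carbon, joined by a carbon-oxygen bond drawn single. The central carbon is drawn double-bonded to C5, and the fluorine atom stays on C5. Where is the positive formal charge now? It stands on C2, which keeps its one hydrogen and lies in the ring beside the central carbon. C3 is a ring methylene group between C2 and C6. C6 keeps its phenyl group and its hydrogen, and the product is drawn with a defined configuration at C6.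

How far a bond has come means the share that it has made of its change in Wiberg bond order between the path's two ends; energies are electronic, at B3LYP-D3(BJ)/def2-SVP, in the gas phase, counted from the minimum at the reactant end of the path. 22.6 kcal/mol up to the saddle point, +7.0 kcal/mol from end to end of the path. At the saddle point C3-C6 measures 2.04 Å (bond order 0.47). The 134 steps of its class, computed alike, have a median of 40% for how far the forming bond has come at the saddle point, and eight of ten lie between 33% and 50%; here it is 47%: this step lies inside that span. Halved at the median of their reaction energies, -5.8 kcal/mol, these steps show a median of 36% at the saddle points of the half with the lower reaction energies and of 46% in the other half: in this class the bonds have come less far at the saddle points of the steps with the lower reaction energies; this step is of the half with the higher reaction energies. Three classes computed alike, in the order of their median reaction energies, each with that median and with the median of how far the bonds have come at its saddle points: a diimide reduction of an alkyne, 70 steps: -89.3 kcal/mol, 15%; a 6 pi electrocyclic ring closure, 176 steps: -22.7 kcal/mol, 40%; this step's class, 134 steps: -5.8 kcal/mol, 40%. In this step's class the bonds have come within 10 points of the class's median in eight of ten or more of the steps: so much to allow for on a next step of the class; less far the lower that next step's reaction energy.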